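Start with the groups next to the metal in this step, where an aryl iodide meets a copper complex: `CCCCn1c(=O)oc(=O)c2c[c:2]([I:1])ccc21.[Cu:3]<-1(<-[n]2c(cccc2)-c2[n]1cccc2)[N:4]1CCCC1=O>>[Cu:3]<-1([c:2]2ccc3c(c2)c(oc(=O)n3CCCC)=O)([N:4]2C(CCC2)=O)([I:1])<-[n]2c(-c3[n]1cccc3)cccc2`. In the starting complex Cu3 holds bipyridine and a deprotonated pyrrolidinone. Each half of the bipyridine is a pyridine ring, and N4 sits in a five-membered ring with a carbonyl carbon bonded to it. At the start the two drawn molecules make up one complex. At the start the aryl halide lies beside the complex and is not bound to Cu3, so the barrier holds its whole approach. What changes at the metal? As the drawing has it, Cu3-C2 and Cu3-I1 form while C2-I1 breaks. The drawing shows an oxidative addition of an aryl halide to a neutral copper complex. The complex was taken as a singlet throughout. Behind the energies and structures stands OrbMol v2, a neural network potential. Now look at the arene, where C2 carries I1 and a fused ring holds a pair of carbonyl groups, a ring oxygen and a nitrogen with a butyl chain.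

The forecaster was given the structures, the type of step, the method and a remark on the start, and no number. The forecaster read the copper centre as electron-rich, with the anionic nitrogen N4 pushing up the filled metal orbitals and helping the metal towards copper(III). The forecaster judged the fused ring helpful too, for it withdrew electrons from the arene and lowered the C2-I1 antibonding orbital, which favoured charge flow from metal to arene, although the carbonyl on the arene stood meta to C2 and gave only part of that help. The forecaster also noted that nothing crowded the carbon next to the iodine. Even so, the forecaster judged copper(III) costly in itself, saw the product as crowded around the metal, and counted on losing part of the contact between arene and complex as the bipyridine bent, and all this pointed to a substantial barrier. The product was placed uphill, with the new bonds paying back much of the cost. From that uphill step the forecaster reasoned towards a late saddle point with copper, carbon and iodine in a triangle, the bond from Cu3 to C2 almost formed and the bond from C2 to I1 well stretched.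

Now hold that reasoning against the calculation. This is one step of the cycle, from a complex taken as formed. Zero-point energy is left out of the electronic energies. OrbMol v2 aims to copy ωB97M-V/def2-TZVPD, and a small network trained at that level on similar steps corrected the electronic energies. How much does the step cost? The scale is gas-phase electronic energy, from the starting minimum. The step carries an activation barrier of 26.1 kcal/mol. One arrangement and conformer of the partners was followed, and a lower one may exist. For the barrier the guess stood at 25.0 kcal/mol, 1.1 kcal/mol too low. And where does it end? The second minimum sits 21.6 kcal/mol above the first. The forecast of 9.0 kcal/mol for end minus start was 12.6 kcal/mol too low. Did the breaking bond stretch as far as the forecaster pictured? C2-I1 passes from 2.09 Å through 2.45 Å at the saddle point to 3.02 Å. For C2-I1 at the transition state the forecast was 2.38 Å, 0.07 Å too short. And the new bond to carbon? Cu3-C2 is 2.02 Å at the saddle and 1.90 Å in the second minimum. The guess for Cu3-C2 at the saddle, 2.01 Å, turned out 0.01 Å too short. What about iodine on the metal? Cu3-I1 moves from 2.52 Å at the saddle point to 2.48 Å in the second minimum. At the saddle point the angle C2-Cu3-I1 is 64°, in the second minimum 86°. And the nitrogen that stays on copper throughout? The angle N4-Cu3-C2 is 93° at the saddle point and 85° in the second minimum. At the saddle point Cu3-N4 is 1.98 Å, in the second minimum 1.90 Å. One nitrogen of the chelating ligand is held only loosely by copper once this step has ended.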